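The first look goes to the two structures as drawn: `C1CCC(C[C:7](=[O:8])[CH2:2][SiH3:6])C1>>C1CCC(C[C:7]([O:8][SiH3:6])=[CH2:2])C1`. On the left, the silyl group sits on the methylene carbon C2, and C2 is joined to the carbonyl carbon C7. C7 also carries the cyclopentylmethyl group. On the right, the silyl group sits on O8, and the bond between C2 and C7 is drawn double. Si6-C2 breaks and Si6-O8 forms. C7-O8 drops to a single bond, and C2-C7 rises to a double bond. As drawn, from left to right, this step is a 1,3-shift of a silyl group from carbon to oxygen.

The forecaster pictured one concerted event with no ionization. The forecaster expected silicon to sit at the center of a compact cycle with C2, C7 and O8 at its other corners. The forecaster expected a roughly trigonal-bipyramidal silicon, with the departing C2 and the incoming O8 in the apical positions. The forecaster judged that silicon would tolerate this hypervalent arrangement well. The forecaster thought that the three hydrogens on silicon would keep it small and accessible. The forecaster mistakenly held that C2 would offer no stabilization for negative charge, which the adjacent carbonyl group would in fact stabilize as an enolate, and argued that the shift would stay clear of a carbanionic pathway. The forecaster thought that the cyclopentylmethyl group would slightly stabilize the developing double bond, and that it would add no hindrance at the migrating center. Driving force was thought to come from trading a carbon-silicon bond for a much stronger silicon-oxygen bond. The forecaster expected an exothermic step for that reason. The forecaster concluded that an exothermic step through a compact cycle would have a central transition state. Si6-C2 should be stretched beyond its normal length at that point. Si6-O8 should remain somewhat longer than in the product. The forecaster expected the barrier to lie in the range of concerted silyl shifts.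

What does the saddle point look like? The calculation locates it with a single imaginary frequency of 488i cm-1. On the carbon side, the optimised structures have Si6-C2 measuring 1.90 Å at the reactant end of the path and Si6-C2 measuring 2.25 Å at the transition state. The forecast of 2.24 Å for Si6-C2 is 0.01 Å shorter than the calculated value and counts as a hit. For the new bond, the two relevant structures give Si6-O8 measuring 1.68 Å at the product end of the path and Si6-O8 measuring 1.93 Å at the transition state. The forecast of 1.93 Å for Si6-O8 is exactly the calculated value and counts as a hit.

The motion across the saddle point comes next. Si6-C2 makes up 68% of the stretching of the two forming and breaking bonds in the imaginary mode, and Si6-O8 makes up 32% of the stretching of the two forming and breaking bonds in the imaginary mode.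

The electronic structure of the saddle point needs a definition: by bond order is meant the Wiberg bond order in the IAO basis, by charge the IAO charge, at B3LYP-D3(BJ)/def2-SVP. The silicon bonds appear as Si6-O8 with a bond order of 0.45 at the transition state and Si6-C2 with a bond order of 0.42. The carbon framework and its oxygen appear as C2-C7 with a bond order of 1.37 and C7-O8 with a bond order of 1.36. Silicon carries a charge of 0.63 e on Si6 at the reactant end of the path and a charge of 0.75 e on Si6 at the transition state. Oxygen carries a charge of -0.41 e on O8 at the reactant end of the path and a charge of -0.50 e on O8 at the transition state.

How far have the two bonds come at the saddle point? Si6-O8 stands at 56% of its change in bond order, and Si6-C2 stands at 54% of its change in bond order. On average the two forming and breaking bonds stand at 55% of their change in bond order, with a synchronicity of 0.98 at the transition state. Along the path the bonds change in one stage. The blind forecast that the transition state would be central holds: the saddle point is central.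

The energy of the step remains. The level is ωB97M-V/def2-TZVP//B3LYP-D3(BJ)/def2-SVP in the gas phase, the energies are given in electronic energy and a barrier is counted from the reactant at its lowest located minimum, unless something else is named. The two ends of the step are separated by a reaction energy of -7.2 kcal/mol in electronic energy between the reactant and the product, each at its lowest located minimum at ωB97M-V/def2-TZVP//B3LYP-D3(BJ)/def2-SVP in the gas phase. To reach the saddle point, the reactant must pass a barrier that comes to 28.7 kcal/mol in electronic energy above the reactant at its lowest located minimum at ωB97M-V/def2-TZVP//B3LYP-D3(BJ)/def2-SVP in the gas phase. The blind forecast of 29.0 kcal/mol for the barrier in electronic energy above the reactant at its lowest located minimum at ωB97M-V/def2-TZVP//B3LYP-D3(BJ)/def2-SVP in the gas phase lies 0.3 kcal/mol over the calculated value and counts as a hit.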